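What the forecaster could see in this case was the pair of drawn structures, the list of bonds that change, and the method to be applied; what it could not see was any energy, any length or any bond order from the calculation. The reactant is `[H]/N=[CH:8]\[CH2:1][C:2](N)=[O:5]` and the product is `[H]/N=[CH:8]\[O:5][C:2](N)=[CH2:1]`. Read off these drawings, the imine carbon C8 is attached to the methylene carbon C1 in the reactant and to the oxygen O5 in the product. C8-O5 forms and C1-C8 breaks. C1-C2 rises to a double bond, and C2-O5 drops to a single bond. The amino group on C2 and the imine nitrogen on C8 keep their places throughout. The reacting atoms C1, C2, O5 and C8 make up a ring of four atoms at the transition state.

From this the forecaster reasoned that the migrating carbon would have to bridge its old and its new partner at once through a single orbital, and that such a shift would have no favourable orbital pathway. It reasoned that the lone pair on the imine nitrogen could give no help. The forecaster thought that the amino group on C2 would push electron density toward O5, and that a somewhat electrophilic imine carbon should reduce the cost a little relative to a plain alkyl shift. Poor overlap in the small ring was still expected to keep the barrier high. On the position of the transition state, the forecaster argued that the product would give up a strong carbonyl group for an enamine and an imidate-like ether linkage, so that the step should cost energy. The forecaster concluded that the transition state should therefore lie toward the product side. C1-C8 was expected to be stretched beyond a normal single bond there, and C8-O5 was expected to be the shorter of the two distances.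

The geometry comes first. In the optimised structures the breaking bond starts with C1-C8 measuring 1.51 Å at the reactant end of the path, and the saddle point has C1-C8 measuring 2.08 Å at the transition state. The forecast of 2.08 Å for C1-C8 was exactly right, which counts as a hit. The forming bond is found with C8-O5 measuring 1.74 Å, on the way to C8-O5 measuring 1.37 Å at the product end of the path. For this second distance, the blind forecast of 1.93 Å for C8-O5 at the transition state was 0.19 Å too long.

The height of the saddle point is the next question, and it needs a convention: energies are given in electronic energy at ωB97M-V/def2-TZVP//B3LYP-D3(BJ)/def2-SVP in the gas phase, unless something else is named, and a barrier is counted from the minimum at the reactant end of the path. The calculation gives a barrier of 65.3 kcal/mol in electronic energy above the minimum at the reactant end of the path at ωB97M-V/def2-TZVP//B3LYP-D3(BJ)/def2-SVP in the gas phase. The blind forecast of 45.0 kcal/mol for the barrier in electronic energy above the minimum at the reactant end of the path at ωB97M-V/def2-TZVP//B3LYP-D3(BJ)/def2-SVP in the gas phase was 20.3 kcal/mol too low. The two ends of the path are separated by a reaction energy of 22.8 kcal/mol in electronic energy between the minima at the two ends of the path at ωB97M-V/def2-TZVP//B3LYP-D3(BJ)/def2-SVP in the gas phase.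

What remains is how the four-atom ring looks electronically at the saddle point. A word on definitions belongs here: charges are IAO charges and bond orders are Wiberg bond orders in the IAO basis, at B3LYP-D3(BJ)/def2-SVP. As to the course of the path, the path has a single stage. The two bonds to the migrating carbon show a C8-O5 bond order of 0.50 at the transition state and a C1-C8 bond order of 0.43. The backbone of the ring carries a C1-C2 bond order of 1.23 and a C2-O5 bond order of 1.31. Expressed as progress, C8-O5 has made 49% of its change in bond order, and C1-C8 has made 57% of its change in bond order. Across the pair, the two forming and breaking bonds have made 53% of their change in bond order on average, and the analysis assigns a synchronicity of 0.92 at the transition state. On the position along the path, the blind forecast that the transition state would be late does not hold: the transition state is central.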